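Question: for `[CH3:7][OH:1].C/[N:2]=[CH:6]/CCC#N>>[CH2:7]=[O:1].C[NH:2][CH2:6]CCC#N`, how high is the barrier, how long are H7-C7 and O1-H1 at the transition state, and where on the path does that transition state stand?

The forecaster pictured the alcohol handing H7 over to C6 and H1 over to N2 in one cyclic step. As drawn, from left to right, this step is an uncatalysed transfer of two hydrogens from an alcohol to an imine. Partner A is `[CH3:7][OH:1]`, which bears O1, H1, C7 and H7, and partner B is `C/[N:2]=[CH:6]/CCC#N`, which bears N2 and C6. In the drawing, C7 carries H7 and O1 carries H1. N2 bears a methyl group and is double-bonded to C6, and two methylene groups lead from C6 to the cyano group. The drawn structures fix what must change: H7-C7 and O1-H1 break, while H7-C6 and H1-N2 form. C7-O1 rises to a double bond and C6-N2 drops to a single bond.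

The forecaster reasoned that both hydrogens would travel in one direction of electron flow. It thought that no charge separation would be needed. It argued that this should keep the barrier from becoming extreme. The forecaster also argued that H7-C7 would be strong and, mistakenly, that no donor would activate it, when in fact O1 on C7 is a lone-pair donor that does. It judged that the cyano group would stand too remote to help. The forecaster inferred its figure for the barrier from these opposing points. For the position of the transition state, the forecaster expected the products to lie slightly above the reactants. It concluded that the saddle point should be central. The forecaster reasoned that the lone pair on N2 should be a good acceptor and that O1-H1 should be polar and easy to stretch. It expected the transfer of H1 to run ahead of the transfer of H7. The transfer of H7 was expected to be the harder part. The forecaster inferred a stretched length for each of the two breaking bonds from this picture.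

What does the calculation find at the saddle point? The optimised structure has a single imaginary frequency of 994i cm-1, and the path has a single stage. On the carbon side of partner A, the path shows an H7-C7 distance of 1.11 Å at the reactant end of the path and an H7-C7 distance of 1.28 Å at the transition state. The forecast of 1.38 Å for H7-C7 is 0.10 Å longer than the calculated value and counts as a hit. The oxygen side of partner A comes next, with an O1-H1 distance of 0.98 Å at the reactant end of the path and an O1-H1 distance of 1.40 Å at the transition state. The forecast of 1.20 Å for O1-H1 is 0.20 Å shorter than the calculated value.

And the bonds that form on partner B? The saddle point has an H7-C6 distance of 1.55 Å and an H1-N2 distance of 1.12 Å. The path ends with an H7-C6 distance of 1.12 Å at the product end of the path and an H1-N2 distance of 1.02 Å.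

How is the motion over the saddle point shared out? In the mode that carries the hydrogens across, H7-C6 makes up 31% of the stretching of the four forming and breaking bonds in the imaginary mode and H7-C7 makes up 22% of the stretching of the four forming and breaking bonds in the imaginary mode. For the other hydrogen, H1-N2 makes up 13% of the stretching of the four forming and breaking bonds in the imaginary mode and O1-H1 makes up 34% of the stretching of the four forming and breaking bonds in the imaginary mode.

How far has each bond come? Bond orders are Wiberg bond orders in the IAO basis and charges are IAO charges, at B3LYP-D3(BJ)/def2-SVP. The bond order of H7-C6 at the transition state, 0.32, is smaller than that of H1-N2, 0.63, and the bond order of H7-C7 at the transition state, 0.60, is larger than that of O1-H1, 0.26. The two bonds between heavy atoms appear in the same structure with C7-O1 with a bond order of 1.33 at the transition state and C6-N2 with a bond order of 1.42. Around H7, H7-C6 has made 35% of its change in bond order and H7-C7 has made 37% of its change in bond order. Around H1, H1-N2 has made 66% of its change in bond order and O1-H1 has made 67% of its change in bond order. Over the whole set, the four forming and breaking bonds have made 51% of their change in bond order on average, and the saddle point has a synchronicity of 0.80 at the transition state. The blind forecast that the transition state would be central holds: this is a central transition state.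

How do the frontier orbitals of the separated partners lie? Partner A has the HOMO of partner A at -7.3 eV at B3LYP-D3(BJ)/def2-SVP and the LUMO of partner A at 1.4 eV at B3LYP-D3(BJ)/def2-SVP. Partner B has the HOMO of partner B at -7.1 eV at B3LYP-D3(BJ)/def2-SVP and the LUMO of partner B at -0.5 eV at B3LYP-D3(BJ)/def2-SVP. Across the pair, the gap from the HOMO of partner B to the LUMO of partner A at B3LYP-D3(BJ)/def2-SVP, 8.5 eV, is larger than the gap from the HOMO of partner A to the LUMO of partner B at B3LYP-D3(BJ)/def2-SVP, 6.8 eV.

The energies remain. The level is ωB97M-V/def2-TZVP//B3LYP-D3(BJ)/def2-SVP in the gas phase and the energies are given in enthalpy, unless something else is named; a barrier is counted from the separated molecules. Which partner pays for reaching this geometry? The electronic distortion energy of partner A at B3LYP-D3(BJ)/def2-SVP in the gas phase, 66.8 kcal/mol, is larger than that of partner B, 12.5 kcal/mol. Set against these costs stands an electronic interaction energy of -58.5 kcal/mol between the two distorted partners at the transition state at B3LYP-D3(BJ)/def2-SVP in the gas phase. The 66.8 kcal/mol of electronic energy to distort partner A, the 12.5 kcal/mol of electronic energy to distort partner B and the electronic interaction energy of -58.5 kcal/mol between them add up to the barrier of 20.8 kcal/mol in electronic energy above the separated molecules at B3LYP-D3(BJ)/def2-SVP in the gas phase. For the barrier itself, on the geometries optimised at B3LYP-D3(BJ)/def2-SVP, the saddle point's and those of the minima on both sides, the barrier in enthalpy above the separated molecules in the gas phase comes to 18.5 kcal/mol at B3LYP-D3(BJ)/def2-SVP, 28.3 kcal/mol at M06-2X/6-311+G(d,p), 17.4 kcal/mol at PBE0-D3(BJ)/def2-SVP, 22.6 kcal/mol at ωB97X-D/def2-SVP and 28.5 kcal/mol at ωB97M-V/def2-TZVP. The blind forecast of 38.0 kcal/mol for the barrier in enthalpy above the separated molecules at ωB97M-V/def2-TZVP//B3LYP-D3(BJ)/def2-SVP in the gas phase lies 9.5 kcal/mol over the calculated value.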